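`C=C/[CH:3]=[N+:1](\C)[CH2-:8].C/[CH:6]=[CH:4]\OC(F)(F)F`

Five atoms, C3, N1, C8, C6 and C4, make up the ring in which the bonds change in `C=C/[CH:3]=[N+:1](\C)[CH2-:8].C/[CH:6]=[CH:4]\OC(F)(F)F>>C=C[C@H:3]1[N:1](C)[CH2:8][C@H:6](C)[C@@H:4]1OC(F)(F)F`. The dipole `C=C/[CH:3]=[N+:1](/[CH2-:8])C` brings its two ends, C3 and C8, to the two carbons of the alkene `C/[CH:6]=[CH:4]\OC(F)(F)F`. C3-C4 forms and C8-C6 forms, while C3-N1 drops to a single bond and C4-C6 drops to a single bond. The product `C=C[C@@H:3]1[C@@H:4](OC(F)(F)F)[C@@H:6](C)[CH2:8][N:1]1C` carries an ethenyl group on C3, a methyl group on N1, a methyl group on C6 and the trifluoromethoxy group on C4. The second reaction takes the same dipole to the alkene `C/C=C\CC#N` and runs as `C=C/[CH:3]=[N+:1](\C)[CH2-:8].C/[CH:6]=[CH:4]\CC#N>>C=C[C@H:3]1[N:1](C)[CH2:8][C@H:6](C)[C@@H:4]1CC#N`.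

The one change is the group on C4, an atom that gains a bond in this step. In the trifluoromethoxy member an oxygen is bound to C4. In the cyanomethyl member a methylene carbon is bound to C4, and the cyano group sits on that methylene carbon. Does this exchange reach the barrier, and in which direction? What happens at the new bond to the substituted carbon, and what happens at the other new bond?

Throughout, energies are given in electronic energy at ωB97M-V/def2-TZVP//B3LYP-D3(BJ)/def2-SVP in the gas phase and a barrier is counted from the separated molecules, unless something else is named. Between the two alkenes, from the trifluoromethoxy member to the cyanomethyl member the barrier in electronic energy above the separated molecules at ωB97M-V/def2-TZVP//B3LYP-D3(BJ)/def2-SVP in the gas phase goes down by 1.9 kcal/mol, from 0.2 kcal/mol to -1.7 kcal/mol.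

The transition states come next, bond by bond, and the charges are IAO charges and the bond orders are of Wiberg's kind, in the IAO basis, at B3LYP-D3(BJ)/def2-SVP. The varied group stands on C4. The bond to ask about is therefore C3-C4. At this bond, C3-C4 at the transition state of the trifluoromethoxy member, 2.46 Å, is shorter than that bond at the transition state of the cyanomethyl member, 2.52 Å. The partner bond C8-C6 then enters the comparison within each member. In the one with oxygen on C4, C3-C4 at the transition state of the trifluoromethoxy member, 2.46 Å, is longer than C8-C6, 2.37 Å. In the other, C3-C4 at the transition state of the cyanomethyl member, 2.52 Å, is longer than C8-C6, 2.37 Å.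

What charge does the substituted carbon carry at this point? The calculation sets the two side by side: the charge on C4 at the transition state of the cyanomethyl member, -0.17 e, is more negative than that at the transition state of the trifluoromethoxy member, -0.02 e. At the remaining positions, the two members are about the same in the C8-C6 distance, the charge on C3, the charge on C8 and the charge on C6, all at the transition state. As for the place of the saddle point on the path, the transition state is early in both members.

Where does the step end? For the two closed rings, the reaction energy in electronic energy between the separate, relaxed molecules of the two sides at ωB97M-V/def2-TZVP//B3LYP-D3(BJ)/def2-SVP in the gas phase for the trifluoromethoxy member, -70.8 kcal/mol, and that for the cyanomethyl member, -71.3 kcal/mol, are about the same. One comparison of barriers remains: the barrier in electronic energy above the separated molecules at B3LYP-D3(BJ)/def2-SVP in the gas phase for the cyanomethyl member, -4.4 kcal/mol, is lower than that for the trifluoromethoxy member, -2.1 kcal/mol.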